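When `C[Si](C)(C)[CH:8]=[N+:1]=[N-:2]` meets `FC(F)[C:3]#[CH:9]`, which carbon of the triple bond ends up bonded to nitrogen?

Start with the labels. In the first molecule C8 bears the trimethylsilyl group and one hydrogen, and a chain of two nitrogens hangs from it: N1 in the middle with the positive formal charge, N2 at the end with the negative one. In the second molecule the triple bond joins C3, which bears the difluoromethyl group, to C9, which bears a hydrogen. The new bonds run from C8 and from N2 to the two carbons of the triple bond, and these can be paired in two ways. Either pairing closes a ring of five atoms.

On the substituted carbon at nitrogen path, `C[Si](C)(C)[CH:8]=[N+:1]=[N-:2].FC(F)[C:3]#[CH:9]>>C[Si](C)(C)[C@@H:8]1[N:1]=[N:2][C:3](C(F)F)=[CH:9]1`, C8-C9 forms and N2-C3 forms. The product `C[Si](C)(C)[C@H:8]1[CH:9]=[C:3](C(F)F)[N:2]=[N:1]1` has its ring in the order C8, N1, N2, C3, C9: the carbon with the difluoromethyl group stands on N2, and C9 with its hydrogen lies between the two substituted ring carbons. On the substituted carbon at carbon path, `C[Si](C)(C)[CH:8]=[N+:1]=[N-:2].FC(F)[C:3]#[CH:9]>>C[Si](C)(C)[C@@H:8]1[N:1]=[N:2][CH:9]=[C:3]1C(F)F`, C8-C3 forms and N2-C9 forms. The product `C[Si](C)(C)[C@@H:8]1[N:1]=[N:2][CH:9]=[C:3]1C(F)F` has the order C8, N1, N2, C9, C3: the carbon with the difluoromethyl group now neighbours the carbon with the trimethylsilyl group.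

Each path makes one carbon-carbon bond and one carbon-nitrogen bond from the same two molecules. In both drawn products C8-N1 drops to a single bond, and the triple bond between C3 and C9 is left as a double bond. The drawings differ in the pairing of the atoms. How far has each transition state come? How high is each barrier? How evenly do the new bonds grow?

Take the transition states to begin with. Both hold the reacting atoms in a ring of five atoms. By bond order is meant the Wiberg bond order in the IAO basis, by charge the IAO charge, at B3LYP-D3(BJ)/def2-SVP. With that measure in hand, the transition state is early in both paths.

Now the heights. The level is ωB97M-V/def2-TZVP//B3LYP-D3(BJ)/def2-SVP in the gas phase, the energies are given in electronic energy and a barrier is counted from the separated molecules, unless something else is named. From the substituted carbon at nitrogen path to the substituted carbon at carbon path the barrier in electronic energy above the separated molecules at ωB97M-V/def2-TZVP//B3LYP-D3(BJ)/def2-SVP in the gas phase goes down by 1.3 kcal/mol, from 13.1 kcal/mol to 11.8 kcal/mol. With those two barriers in the text, the substituted carbon at carbon path is favoured over the substituted carbon at nitrogen path, of the paths computed.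

And the products? The reaction energy in electronic energy between the separate, relaxed molecules of the two sides at ωB97M-V/def2-TZVP//B3LYP-D3(BJ)/def2-SVP in the gas phase on the substituted carbon at nitrogen path, -62.3 kcal/mol, and that on the substituted carbon at carbon path, -61.7 kcal/mol, are about the same.

What do the two transition states share, and where do they part? The two paths are about the same in the mean share of their change in bond order that the two forming bonds have made, the charge on C8 and the charge on N2, all at the transition state. How evenly are the two new bonds formed on each path? The synchronicity at the transition state of the substituted carbon at nitrogen path, 0.80, is smaller than that at the transition state of the substituted carbon at carbon path, 0.88.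

The carbons of the former triple bond come next. The calculation has C9 with a charge of -0.20 e at the transition state of the substituted carbon at nitrogen path and C3 with a charge of -0.12 e. For the rival pairing it has C3 with a charge of -0.12 e at the transition state of the substituted carbon at carbon path and C9 with a charge of -0.21 e.

A last pair of barriers belongs to the geometry's own level: the barrier in electronic energy above the separated molecules at B3LYP-D3(BJ)/def2-SVP in the gas phase on the substituted carbon at carbon path, 5.3 kcal/mol, is lower than that on the substituted carbon at nitrogen path, 8.8 kcal/mol.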